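Which bonds have to be made and broken in `C[C:5](=[O:9])/[CH:2]=[C:4](/c1cccc(F)c1)[CH3:6]>>C/[C:5]([OH:9])=[CH:2]/[C:4](c1cccc(F)c1)=[CH2:6]`, and what are the two molecules?

As drawn, from left to right, this step is a [1,5] sigmatropic shift of hydrogen from a methyl group, cis to the carbonyl group, to the oxygen of an enone or enal, giving a dienol.

Start with the bonds: on the product side O9-H6 is new, and C6-H6 is gone. H6 is one of the three hydrogens of the methyl group on C4 in the reactant, and in the product it is the hydrogen of the hydroxyl group on C5. The reactant, `C[C:5](=[O:9])/[CH:2]=[C:4](\[CH3:6])c1cccc(F)c1`, is an enone with its carbonyl group at C5-O9 and its carbon-carbon double bond at C4-C2. The product, `[CH2:6]=[C:4](/[CH:2]=[C:5](/C)[OH:9])c1cccc(F)c1`, is a dienol, with its hydroxyl group on C5 and a methylene end at C6. C5-O9 drops to a single bond, C4-C2 drops to a single bond, C2-C5 rises to a double bond and C6-C4 rises to a double bond. A methyl group sits on C5, and C4 bears a phenyl ring with a fluorine meta to C4. Across C2-C5 the drawing puts O9 cis to C4 and the methyl group on C5 trans to it. Each side of the arrow holds a single molecule.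

In this class one molecule becomes another; both reaction energies are differences between the reactant and the product, each at its lowest located minimum, product side less reactant side; the geometries, the harmonic frequencies and the energies all come from one level, B3LYP-D3(BJ)/def2-SVP in the gas phase; 298.15 K, every species an ideal gas at 1 atm. In electronic energy the reaction energy is 9.9 kcal/mol, in free energy 11.3 kcal/mol: this step's correction comes to +1.4 kcal/mol. The entropy term alone comes to +1.2 kcal/mol: as many molecules leave as entered, and what changes is mostly vibration; beside the entropy term stands +0.2 kcal/mol of zero-point energy and thermal enthalpy. Over 14,077 computed steps of every class in which one molecule becomes another (up to 26 non-hydrogen atoms), the median of the corrections is 0.0 kcal/mol and four in five fall between -1.7 kcal/mol and +2.8 kcal/mol; for any such step of a class not counted here the electronic reaction energy stands as the estimate; margin 2.8 kcal/mol. Counting this class alone, 153 steps give a median correction of +1.3 kcal/mol, four in five between +0.9 kcal/mol and +1.9 kcal/mol; this step lies inside that range. With the class known, add 1.3 kcal/mol to a further step's electronic reaction energy to get the one in free energy, with a margin of 0.6 kcal/mol (how far that range reaches from its median); it is the correction's spread that the margin measures: how accurate the reaction energy is at this level is another matter. Here the rule by the count of molecules leaves 9.9 kcal/mol as it stands, and the calculation gives 11.3 kcal/mol: a gap of 1.4 kcal/mol, inside that rule's margin of 2.8 kcal/mol. The class's rule yields 9.9 kcal/mol plus 1.3 kcal/mol, that is 11.2 kcal/mol, and leaves 0.1 kcal/mol to the computed 11.3 kcal/mol: inside the class's margin of 0.6 kcal/mol; here the class's rule comes nearer.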